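Student: In `COC[CH2:7][CH2:2][S@@+:5](C)[CH2-:6]>>C[S:5][CH3:6].COC[CH:7]=[CH2:2]`, which bonds change, and what barrier does the calculation give?

Tutor: The bonds to make and break are these: H7-C6 forms, H7-C7 breaks, and C2-S5 breaks. As drawn, from left to right, this step is an alpha',beta elimination of a free sulfonium ylide over five centres, the ylide carbon taking the beta hydrogen, giving an alkene and a sulfide. The reactant, `COC[CH2:7][CH2:2][S@@+:5](C)[CH2-:6]`, is a sulfonium ylide. Its sulfur, S5, bears a positive formal charge and three carbons: a methyl group, the methylene carbon C6 with a negative formal charge, and C2, the end of a three-carbon chain. C2 carries two hydrogens and is bonded to C7. C7 carries H7, one further hydrogen and a methoxymethyl group. The step gives two molecules. In `C[S:5][CH3:6]`, dimethyl sulfide, S5 is neutral and C6 is a methyl carbon that holds the former H7. In `COC[CH:7]=[CH2:2]`, C7-C2 rises to a double bond, with C2 a terminal methylene and C7 bearing one hydrogen and the methoxymethyl group.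

Measured from the reactant at its lowest located minimum, the two barriers share one level, B3LYP-D3(BJ)/def2-SVP, which also gave geometries and harmonic frequencies; the gas counts as ideal, 1 atm, 298.15 K; in this class one molecule passes through the saddle point. From electronic to Gibbs free energy a barrier adds three changes: zero-point energy, thermal enthalpy, and entropy times minus the temperature. This step's barrier: 8.0 kcal/mol in electronic energy, 6.0 kcal/mol in free energy; the correction is -2.0 kcal/mol. Counted over 62 of the class's steps, the correction has a median of -1.9 kcal/mol; the middle four fifths reach from -2.4 kcal/mol to -1.3 kcal/mol; the step told here lies inside that range. Taking 1.9 kcal/mol off the electronic barrier of each of these steps gave the one in free energy to within 0.6 kcal/mol in at least four cases in five: the margin to keep. Tried on this step: 8.0 kcal/mol with 1.9 kcal/mol taken off comes to 6.1 kcal/mol; the calculation gives 6.0 kcal/mol: 0.1 kcal/mol off, inside the margin. With the geometries unchanged, a better level, ωB97M-V/def2-TZVP, gives this step an electronic barrier of 15.7 kcal/mol.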